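`[CH3:9][OH:4].Clc1ccc([N:6]=[CH2:5])cc1`

Study notes, one step. On the left, C9 is a methyl carbon carrying the hydroxyl oxygen O4; O4 carries H4, and H9 is one of the three hydrogens on C9. The other partner has C5-N6 drawn double, with C5 a bare methylene end and N6 sitting directly on a ring that has chlorine para to it. The step as drawn: `[CH3:9][OH:4].Clc1ccc([N:6]=[CH2:5])cc1>>[CH2:9]=[O:4].Clc1ccc([NH:6][CH3:5])cc1`.

As drawn, from left to right, this step is an uncatalysed transfer of two hydrogens from an alcohol to an imine.

Reading off the drawing, two bonds form, H9-C5 and H4-N6, and two break, H9-C9 and O4-H4. C9-O4 rises to a double bond and C5-N6 drops to a single bond.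

The forecaster reasoned that stripping two hydrogens from methanol should cost energy because a carbon-hydrogen and an oxygen-hydrogen bond would be lost. It reasoned that the addition across the imine would pay back less than one across a carbon-oxygen double bond because the carbon-nitrogen pi bond would be weaker and conjugation with the ring would be lost, but it had the first effect backwards: a weaker pi bond costs less to break, which in itself makes an addition pay back more. The forecaster concluded that the step should be endothermic. The forecaster argued that an uncatalysed double hydrogen shift would be demanding because no metal or acid would be there to polarise the carbon. It expected H9 to have only the neighbouring oxygen lone pair to help it depart.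

Barriers are counted from the separated molecules; unless something else is named they are given in electronic energy, in the gas phase, at ωB97M-V/def2-TZVP//B3LYP-D3(BJ)/def2-SVP.

The calculation arrives at a 28.9 kcal/mol barrier in electronic energy above the separated molecules at ωB97M-V/def2-TZVP//B3LYP-D3(BJ)/def2-SVP in the gas phase. As for the height of the climb, the blind forecast of 37.0 kcal/mol for the barrier in electronic energy above the separated molecules at ωB97M-V/def2-TZVP//B3LYP-D3(BJ)/def2-SVP in the gas phase was 8.1 kcal/mol too high.

Now the starting point. The two partners can also sit together as a complex, the minimum at the reactant end of the path. That zero yields a 35.9 kcal/mol barrier in electronic energy above the complex of the two partners at ωB97M-V/def2-TZVP//B3LYP-D3(BJ)/def2-SVP in the gas phase. How far apart do the two zeros lie? Counted from the complex of the two partners the barrier in electronic energy at B3LYP-D3(BJ)/def2-SVP in the gas phase is 12.2 kcal/mol higher than counted from the separated molecules. The depth of the complex is no sharp number here: in a double-zeta basis close partners borrow each other's basis functions, and that lowers both the complex and the transition state by a few kcal/mol against the separated molecules.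

Next question: what happens with the geometries frozen and only the method swapped?

With the saddle point and the minima on both sides kept as optimised at B3LYP-D3(BJ)/def2-SVP, the barrier in electronic energy above the separated molecules in the gas phase comes to 17.2 kcal/mol at B3LYP-D3(BJ)/def2-SVP, 24.8 kcal/mol at B3LYP/6-31G(d), 28.8 kcal/mol at M06-2X/def2-TZVP, 20.6 kcal/mol at PBE0-D3(BJ)/def2-TZVP and 28.9 kcal/mol at ωB97M-V/def2-TZVP. Written as shifts, set against B3LYP-D3(BJ)/def2-SVP, B3LYP/6-31G(d)//B3LYP-D3(BJ)/def2-SVP raises the barrier, counted from the separated molecules, by 7.6 kcal/mol, both in electronic energy in the gas phase. Next, set against B3LYP-D3(BJ)/def2-SVP, PBE0-D3(BJ)/def2-TZVP//B3LYP-D3(BJ)/def2-SVP raises the barrier, counted from the separated molecules, by 3.5 kcal/mol, both in electronic energy in the gas phase. And set against B3LYP-D3(BJ)/def2-SVP, M06-2X/def2-TZVP//B3LYP-D3(BJ)/def2-SVP raises the barrier, counted from the separated molecules, by 11.6 kcal/mol, both in electronic energy in the gas phase.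

Last, where the step leads. The step has a reaction energy of -6.3 kcal/mol in electronic energy between the separate, relaxed molecules of the two sides at ωB97M-V/def2-TZVP//B3LYP-D3(BJ)/def2-SVP in the gas phase. The blind forecast of 4.0 kcal/mol for the reaction energy in electronic energy between the separate, relaxed molecules of the two sides at ωB97M-V/def2-TZVP//B3LYP-D3(BJ)/def2-SVP in the gas phase was 10.3 kcal/mol too high. The path has a reaction energy of -4.9 kcal/mol in electronic energy between the minima at the two ends of the path at ωB97M-V/def2-TZVP//B3LYP-D3(BJ)/def2-SVP in the gas phase. The geometries' own method has a reaction energy of -5.1 kcal/mol in electronic energy between the minima at the two ends of the path at B3LYP-D3(BJ)/def2-SVP in the gas phase.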